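Let us put the step on the board: `CCC[C:7]#[N+:9][N-:5]/[C:1](C1CC1)=[N:6]/C>>CCC[c:7]1[n:9][n:5][c:1](C2CC2)[n:6]1C`. A propyl group sits on C7, at one end of the chain of reacting atoms. A cyclopropyl group sits on C1, and a methyl group sits on N6. The atoms C7, N9, N5, C1 and N6 are joined in an open chain on the left. On the right they make a five-membered ring. As drawn, from left to right, this step is a ring closure of an N-imidoyl nitrile imine to a 4H-1,2,4-triazole. The new bond is C7-N6. In the drawn product, C7-N9 drops from a triple bond to a double bond, N5-C1 rises to a double bond and C1-N6 drops to a single bond.

So what is open? How high is the barrier to this closure? Does its value move when we count a different kind of energy, and does it move when we keep the structures and go to another level? We need a convention before we write anything down. Unless something else is named, an energy here is an electronic energy at ωB97M-V/def2-TZVP on geometries from B3LYP-D3(BJ)/def2-SVP in the gas phase and a barrier is counted from the reactant at its lowest located minimum. On that footing the closure has a 4.0 kcal/mol barrier at ωB97M-V/def2-TZVP//B3LYP-D3(BJ)/def2-SVP in the gas phase, in electronic energy, above the reactant at its lowest located minimum.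

Now we go from one kind of energy to the next. What does zero-point energy do? With it, the calculation shows a 3.4 kcal/mol barrier at ωB97M-V/def2-TZVP//B3LYP-D3(BJ)/def2-SVP in the gas phase, in electronic energy with zero-point energy, above the reactant at its lowest located minimum. The barrier, counted from the reactant at its lowest located minimum, moves by 0.6 kcal/mol when electronic energy with zero-point energy takes the place of electronic energy at B3LYP-D3(BJ)/def2-SVP in the gas phase: the two values count as about the same. Enthalpy comes next, and the closure shows a 3.0 kcal/mol barrier at ωB97M-V/def2-TZVP//B3LYP-D3(BJ)/def2-SVP in the gas phase, in enthalpy, above the reactant at its lowest located minimum. Then comes free energy with every vibration harmonic, where we write down a 4.2 kcal/mol barrier at ωB97M-V/def2-TZVP//B3LYP-D3(BJ)/def2-SVP in the gas phase, in free energy (harmonic, 1 atm), above the reactant at its lowest located minimum. The barrier, counted from the reactant at its lowest located minimum, moves by 0.2 kcal/mol when free energy (harmonic, 1 atm) takes the place of electronic energy at B3LYP-D3(BJ)/def2-SVP in the gas phase: the two values count as about the same.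

The low modes can be handled differently. In the treatment after Grimme, each vibration's entropy lies between that of a harmonic oscillator and that of a free rotor, the softer vibrations closer to the rotor, while zero-point energy and enthalpy stay harmonic. That treatment gives a 4.0 kcal/mol barrier at ωB97M-V/def2-TZVP//B3LYP-D3(BJ)/def2-SVP in the gas phase, in free energy (low modes after Grimme, 1 atm), above the reactant at its lowest located minimum. What about the standard state? The harmonic treatment there gives a 4.2 kcal/mol barrier at ωB97M-V/def2-TZVP//B3LYP-D3(BJ)/def2-SVP in the gas phase, in free energy (harmonic, 1 M), above the reactant at its lowest located minimum. The Grimme treatment gives a 4.0 kcal/mol barrier at ωB97M-V/def2-TZVP//B3LYP-D3(BJ)/def2-SVP in the gas phase, in free energy (low modes after Grimme, 1 M), above the reactant at its lowest located minimum.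

Now we hold the geometries still and turn to the level of theory. Level after level on the same structures (the saddle point and the minima on both sides, from B3LYP-D3(BJ)/def2-SVP), the barrier in electronic energy above the reactant at its lowest located minimum in the gas phase reads 5.5 kcal/mol at B3LYP-D3(BJ)/def2-SVP, 4.9 kcal/mol at B3LYP-D3(BJ)/def2-TZVP, 5.7 kcal/mol at M06-2X/6-311+G(d,p), 6.0 kcal/mol at M06-2X/6-31G(d) and 4.0 kcal/mol at ωB97M-V/def2-TZVP. We take the shifts one at a time. With B3LYP-D3(BJ)/def2-SVP as the reference, B3LYP-D3(BJ)/def2-TZVP//B3LYP-D3(BJ)/def2-SVP moves the barrier, counted from the reactant at its lowest located minimum, by no more than 0.6 kcal/mol, in electronic energy in the gas phase: the two values count as about the same. Next, with B3LYP-D3(BJ)/def2-SVP as the reference, M06-2X/6-311+G(d,p)//B3LYP-D3(BJ)/def2-SVP moves the barrier, counted from the reactant at its lowest located minimum, by no more than 0.2 kcal/mol, in electronic energy in the gas phase: the two values count as about the same. And lastly, with B3LYP-D3(BJ)/def2-SVP as the reference, M06-2X/6-31G(d)//B3LYP-D3(BJ)/def2-SVP moves the barrier, counted from the reactant at its lowest located minimum, by no more than 0.5 kcal/mol, in electronic energy in the gas phase: the two values count as about the same.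

Where does the step lead? The closure has a reaction energy of -61.8 kcal/mol at ωB97M-V/def2-TZVP//B3LYP-D3(BJ)/def2-SVP in the gas phase, in electronic energy, between the minima at the two ends of the path. The calculation also shows a reaction energy of -54.0 kcal/mol at B3LYP-D3(BJ)/def2-SVP in the gas phase, in electronic energy, between the minima at the two ends of the path.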